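Two bonds have to be made and one broken in `[O:7]=[CH2:4].C=[CH:3][N:5](N)OC>>C=[CH:3][O:7][CH2:4][N:5](N)OC`: C4-N5 and C3-O7 form, and N5-C3 breaks. C4-O7, drawn double in `[CH2:4]=[O:7]`, drops to a single bond. The drawn structures tell a little more. In `C=[CH:3][N:5](N)OC` the nitrogen N5 carries three substituents: an amino group, a methoxy group and the vinyl group, attached through C3. In `C=[CH:3][O:7][CH2:4][N:5](N)OC` N5 still carries the amino and methoxy groups, its third bond runs to C4, and the vinyl group is bonded to O7. The carbon and the oxygen of the carbonyl partner now stand between N5 and C3, with C4 on the nitrogen side and O7 on the vinyl side. C3 keeps its double bond to the terminal methylene carbon on both sides of the equation. The atoms touched by the changes are C3, N5, C4 and O7, and at the transition state the reacting atoms form a ring of four atoms.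

What the structures leave open can be put as questions. How high does the transition state stand? Where on the path does it lie? And with two bonds to form and one to break within that ring, do these changes run together or one after the other?

What follows is electronic energy at B3LYP-D3(BJ)/def2-SVP in the gas phase wherever nothing else is named, with each barrier counted from the complex of the two partners. By bond order is meant the Wiberg bond order in the IAO basis, by charge the IAO charge.

The place to begin is the three changing bonds, each read by its length and its bond order. 25% into the stretch of the path in which the bonds change, the electronic energy at B3LYP-D3(BJ)/def2-SVP in the gas phase stands at 24.5 kcal/mol above the complex of the two partners; C4-N5 is 1.83 Å long (bond order 0.41), C3-O7 is 2.47 Å long (0.01), N5-C3 is 1.45 Å long (0.97).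

Where on the path does the transition state lie? The transition state lies at 68% of the stretch of the path in which the bonds change, and judged by how far the bond changes have come, the transition state is late. How high does it stand? The climb comes out as a barrier of 52.8 kcal/mol in electronic energy above the complex of the two partners at B3LYP-D3(BJ)/def2-SVP in the gas phase. Beside it stands a barrier of 49.1 kcal/mol in electronic energy above the complex of the two partners at ωB97M-V/def2-TZVP//B3LYP-D3(BJ)/def2-SVP in the gas phase. Does the path divide into separate stages? The path has a single stage. At the saddle point itself, how do the bonds stand against one another? At the transition state, C3-O7 is less advanced than C4-N5, and at the transition state, C4-N5 is further along than N5-C3.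

The atom to watch next is C3, which exchanges one partner for another: its bond to O7 and its bond to N5 are the two to compare. 75% into the stretch of the path in which the bonds change, the electronic energy at B3LYP-D3(BJ)/def2-SVP in the gas phase stands at 50.5 kcal/mol above the complex of the two partners; C4-N5 is 1.49 Å long (bond order 0.91), C3-O7 is 1.71 Å long (0.64), N5-C3 is 1.83 Å long (0.45). At 75% of that stretch the path is not yet at its end: the energy there lies 60.8 kcal/mol above the minimum at the product end of the path. The calculation gives a reaction energy in electronic energy between the minima at the two ends of the path at B3LYP-D3(BJ)/def2-SVP in the gas phase that comes to -10.3 kcal/mol.

Which of the two new bonds moves first, and where does the loss of the bond between N5 and C3 stand beside them? Along the path C4-N5 changes before C3-O7. Along the path N5-C3 lags behind C4-N5, and along the path C3-O7 and N5-C3 change together. C4-N5 reaches half of its change at 34% of the stretch of the path in which the bonds change, and C3-O7 reaches half of its change at 70% of that stretch. N5-C3 reaches half of its change at 70% of that stretch.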